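`CCOC(=O)c1ccc[c:8]([C:3](=O)[N:9]=[N+:7]=[N-:2])c1`

Read from the drawing alone, the reactant is built on a benzene ring bearing two substituents. One of them is an ethyl ester group. The other stands on C8: the ring carbon C8 carries the carbonyl carbon C3, and C3 in turn carries a chain of three nitrogens, N9, N7 and N2. N9 is the atom bonded to C3, N7 bears the formal positive charge and N2 the formal negative charge. One ring carbon separates C8 from the carbon that bears the ester group.

The reaction as drawn is `CCOC(=O)c1ccc[c:8]([C:3](=O)[N:9]=[N+:7]=[N-:2])c1>>CCOC(=O)c1ccc[c:8]([N:9]=[C:3]=O)c1.[N:7]#[N:2]`. As drawn, from left to right, this step is a Curtius rearrangement.

Comparing the two sides, C8-N9 forms, while C8-C3 breaks and N9-N7 breaks. C3-N9, a single bond on the left, rises to a double bond, and N7-N2 rises from a double to a triple bond. C3 keeps its oxygen, and on the right it stands between N9 and that oxygen. N7 and N2 leave as dinitrogen, and the ester group stands unchanged on both sides. In drawn terms, C8, and with it the ring, moves from C3 to N9. The drawing leaves open how these changes are timed against one another and what they cost in energy.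

The calculation follows this change along one path. The path has a single stage. Unless something else is named, an energy here is an electronic energy at B3LYP-D3(BJ)/def2-SVP in the gas phase, and a barrier is counted from the minimum at the reactant end of the path. By bond order is meant the Wiberg bond order in the IAO basis.

The atoms to watch are C8, N9 and N7. In the calculation, at 1% of the stretch of the path in which the bonds change the electronic energy at B3LYP-D3(BJ)/def2-SVP in the gas phase is 17.1 kcal/mol above the minimum at the reactant end of the path, with C8-N9 at 2.36 Å (bond order 0.02), C8-C3 at 1.52 Å (0.94), N9-N7 at 1.35 Å (1.31).

Where does the transition state lie? The transition state comes at 22% of the stretch of the path in which the bonds change, and judged by how far the bond changes have come, the transition state is early.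

How high does the path reach? The climb comes out as a barrier in electronic energy above the minimum at the reactant end of the path at B3LYP-D3(BJ)/def2-SVP in the gas phase that comes to 41.0 kcal/mol. Beside this value stands a barrier in electronic energy above the minimum at the reactant end of the path at ωB97M-V/def2-TZVP//B3LYP-D3(BJ)/def2-SVP in the gas phase that comes to 31.9 kcal/mol.

Do the bonds change together or one after the other? Along the path N9-N7 changes before C8-N9, and along the path N9-N7 changes before C8-C3.

Which of them is further along at the transition state? N9-N7 is further along than C8-N9 at the transition state, and N9-N7 is further along than C8-C3 at the transition state.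

Where along the stretch does each drawn bond reach its midpoint? N9-N7 is half changed at 17% of the stretch of the path in which the bonds change, C8-N9 is half changed at 44% of that stretch, and C8-C3 is half changed at 44% of that stretch.

The next atoms to look at are C8, N9 and C3. Then at 74% of the stretch of the path in which the bonds change the electronic energy at B3LYP-D3(BJ)/def2-SVP in the gas phase is 15.8 kcal/mol below the minimum at the reactant end of the path, with C8-N9 at 1.46 Å (bond order 0.91), C8-C3 at 1.97 Å (0.12), N9-N7 at 2.55 Å (0.01). At 74% of that stretch the path is not yet at its end: the energy there lies 30.5 kcal/mol above the minimum at the product end of the path. For the whole step the calculation gives a -46.3 kcal/mol reaction energy in electronic energy between the minima at the two ends of the path at B3LYP-D3(BJ)/def2-SVP in the gas phase. With the geometries unchanged, a better level, ωB97M-V/def2-TZVP, gives this step a reaction energy of -54.4 kcal/mol.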